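The bonds to make and break can be read straight off `C1CO[B:3]([CH2:2][CH:4]=[CH2:8])O1.FC(F)C[CH:9]=[O:1]>>FC(F)C[C@@H:9]([CH2:8][CH:4]=[CH2:2])[O:1][B:3]1OCCO1`: C8-C9 and B3-O1 are new on the product side, and C2-B3 is gone. As drawn, from left to right, this step is an allylboration of an aldehyde. The boron partner, `C1CO[B:3]([CH2:2][CH:4]=[CH2:8])O1`, is a cyclic ester of allylboronic acid. B3 is part of a five-membered ring with two oxygens and two methylene carbons, and outside the ring it carries the allyl group through C2, a methylene carbon. Along that group, C2 is joined by a single bond to C4, and C4 by a double bond to the terminal methylene carbon C8. The aldehyde `FC(F)C[CH:9]=[O:1]` has its carbonyl between C9 and O1; C9 also carries one hydrogen and a methylene carbon bonded to a difluoromethyl group. The product is `FC(F)C[C@@H:9]([CH2:8][CH:4]=[CH2:2])[O:1][B:3]1OCCO1`, a borate ester in which B3 has three oxygens around it and no carbon. O1-C9 drops to a single bond, and C9 is a stereocentre, drawn with one defined configuration. C8-C4 drops to a single bond and C4-C2 rises to a double bond, which puts the alkene at the far end of the new chain, with C2 as its terminal methylene carbon. One set of geometries, optimised at B3LYP-D3(BJ)/def2-SVP, serves both levels; each reaction energy is taken between the separate, relaxed molecules of the two sides; the energies are electronic, in the gas phase. The reaction energy of this step is -46.3 kcal/mol at B3LYP-D3(BJ)/def2-SVP, -43.6 kcal/mol at ωB97M-V/def2-TZVP; the shift is +2.7 kcal/mol. Among the 98 steps counted for this class, shifts run from +0.6 kcal/mol to +2.9 kcal/mol in eight cases of ten, with a median of +2.0 kcal/mol; this step is among those counted and lies inside that span. On a further step of the class, the class's rule gives that step's reaction energy at ωB97M-V/def2-TZVP as the one at B3LYP-D3(BJ)/def2-SVP plus 2.0 kcal/mol, give or take 1.4 kcal/mol (how far that span reaches from its median); the margin tells how well the one level can stand in for the other in this class, not how accurate either is. This step by the rule: -46.3 kcal/mol plus 2.0 kcal/mol comes to -44.3 kcal/mol; at ωB97M-V/def2-TZVP the calculation gives -43.6 kcal/mol, 0.7 kcal/mol away, inside the margin.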